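What is the barrier of the step `CO[C@@H:9]1[CH:6]=[CH:7][C@@H:2]1c1ccccc1>>CO/[CH:9]=[CH:6]/[CH:7]=[CH:2]\c1ccccc1`, and how does its quoted value change with the level of theory?

The ring of the reactant has four carbon atoms. A methoxy group sits on C9 and a phenyl group on C2, and these two carbons are bonded to each other. C6 and C7 bear hydrogen only and are joined by the double bond of the ring. The step drawn here, read from left to right, is an electrocyclic ring opening of a cyclobutene. C9-C2 breaks, C9-C6 and C7-C2 each rise to a double bond, and C6-C7 drops to a single bond. In the product the methoxy group stays on C9 and the phenyl group on C2, at the two ends of a chain of four carbons.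

The forecaster reasoned that the oxygen lone pair would interact with the breaking bond and lower the barrier. The forecaster expected the phenyl group to lower it further through conjugation. Its inward rotation should cost some energy. The forecaster concluded that the barrier should lie noticeably below that of the parent ring. For the reaction energy, the forecaster expected gains from opening the ring, from conjugation of the diene with the phenyl ring and from conjugation of the oxygen lone pair with the diene. The cis double bond at the phenyl end should reduce that gain slightly. The forecaster concluded that the step should still be exothermic.

As a convention for what comes next, unless the sentence names something else, read every energy as electronic energy at ωB97M-V/def2-TZVP on geometries from B3LYP-D3(BJ)/def2-SVP in the gas phase and every barrier as measured from the reactant at its lowest located minimum. The ring opening has a barrier that comes to 28.1 kcal/mol in electronic energy above the reactant at its lowest located minimum at ωB97M-V/def2-TZVP//B3LYP-D3(BJ)/def2-SVP in the gas phase. The blind forecast of 26.0 kcal/mol for the barrier in electronic energy above the reactant at its lowest located minimum at ωB97M-V/def2-TZVP//B3LYP-D3(BJ)/def2-SVP in the gas phase proved 2.1 kcal/mol too low.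

How does this number move when only the level of theory changes? One set of structures, the saddle point and the minima on both sides as optimised at B3LYP-D3(BJ)/def2-SVP, gives a barrier in electronic energy above the reactant at its lowest located minimum in the gas phase of 23.5 kcal/mol at B3LYP-D3(BJ)/def2-SVP, 28.5 kcal/mol at M06-2X/6-31G(d), 29.3 kcal/mol at ωB97X-D/def2-SVP, 28.2 kcal/mol at ωB97X-D/def2-TZVP and 28.1 kcal/mol at ωB97M-V/def2-TZVP. Set against the level of the geometries, from B3LYP-D3(BJ)/def2-SVP to M06-2X/6-31G(d)//B3LYP-D3(BJ)/def2-SVP the barrier, counted from the reactant at its lowest located minimum, rises by 5.0 kcal/mol; both barriers are in electronic energy in the gas phase. In a second such comparison, from B3LYP-D3(BJ)/def2-SVP to ωB97X-D/def2-SVP//B3LYP-D3(BJ)/def2-SVP the barrier, counted from the reactant at its lowest located minimum, rises by 5.8 kcal/mol; both barriers are in electronic energy in the gas phase. In a third, from B3LYP-D3(BJ)/def2-SVP to ωB97X-D/def2-TZVP//B3LYP-D3(BJ)/def2-SVP the barrier, counted from the reactant at its lowest located minimum, rises by 4.7 kcal/mol; both barriers are in electronic energy in the gas phase.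

The path ends with a reaction energy of -11.3 kcal/mol in electronic energy between the minima at the two ends of the path at ωB97M-V/def2-TZVP//B3LYP-D3(BJ)/def2-SVP in the gas phase. It also carries a reaction energy of -16.2 kcal/mol in electronic energy between the minima at the two ends of the path at B3LYP-D3(BJ)/def2-SVP in the gas phase. The step has a reaction energy of -12.8 kcal/mol in electronic energy between the reactant and the product, each at its lowest located minimum at ωB97M-V/def2-TZVP//B3LYP-D3(BJ)/def2-SVP in the gas phase. The blind forecast of -15.0 kcal/mol for the reaction energy in electronic energy between the reactant and the product, each at its lowest located minimum at ωB97M-V/def2-TZVP//B3LYP-D3(BJ)/def2-SVP in the gas phase proved 2.2 kcal/mol too low.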